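`CC(C)(C)OC(=O)[CH:9]=[CH2:2].FC(F)(F)[C:1](=[O:6])[O:5][OH:4]>>CC(C)(C)OC(=O)[C@@H:9]1[CH2:2][O:4]1.FC(F)(F)[C:1]([OH:6])=[O:5]`

`N#Cc1ccc([CH:9]=[CH2:2])cc1.FC(F)(F)[C:1](=[O:6])[O:5][OH:4]>>N#Cc1ccc([C@H:9]2[CH2:2][O:4]2)cc1.FC(F)(F)[C:1]([OH:6])=[O:5]`

Taken from left to right as drawn, the one reaction is an epoxidation of an alkene by a peracid (the Prilezhaev reaction) and so is the other.

The single change between the two reactions is the group bonded to C9: a tert-butoxycarbonyl group in the tert-butoxycarbonyl member, a 4-cyanophenyl group in the 4-cyanophenyl member. On the left-hand side of each member stand an alkene, with the double bond C2-C9 and a methylene end at C2, and a peracid, in which the carbonyl carbon C1 bears the trifluoromethyl group, a double bond to O6 and the chain O5-O4-H4. On the right-hand side stand an epoxide, a three-membered ring with one oxygen, and a carboxylic acid that bears the trifluoromethyl group. The bond changes are the same in both members. The right-hand side has three bonds that the left-hand side has not: C2-O4 and C9-O4, which close the ring, and H4-O6. The bonds O4-H4 and O4-O5 are gone. C2-C9 drops to a single bond, C1-O6 drops to a single bond, and O5-C1 rises to a double bond. On each side the changed group sits directly on C9, an atom whose bonds change: on the left-hand side at the double bond, on the right-hand side on the ring. Its carbonyl carbon in the tert-butoxycarbonyl member and a benzene ring carbon in the 4-cyanophenyl member are the atoms bonded to C9; the cyano group stands further off, para to C9.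

Either member's reaction energy is a difference between the separate, relaxed molecules of the two sides: right-hand side less left-hand side; reactants and products keep the structures optimised at B3LYP-D3(BJ)/def2-SVP, at whichever level their energy is computed; what is compared throughout is the electronic reaction energy in the gas phase; reaction energies are ranked with their signs, the more negative being the lower, and not ranked at 1.0 kcal/mol or less apart. At B3LYP/def2-SVP the tert-butoxycarbonyl member shows a reaction energy of -47.6 kcal/mol, the 4-cyanophenyl member one of -49.6 kcal/mol: the 4-cyanophenyl member is lower in reaction energy by 2.0 kcal/mol. At B3LYP-D3(BJ)/def2-SVP, -47.7 kcal/mol is computed as the reaction energy of the tert-butoxycarbonyl member, -49.4 kcal/mol as that of the 4-cyanophenyl member; the difference comes to 1.7 kcal/mol, and the lower value belongs to the 4-cyanophenyl member. The difference, the 4-cyanophenyl member's reaction energy less the tert-butoxycarbonyl member's, is what a formal exchange would cost or give: the 4-cyanophenyl member's reaction forwards together with the tert-butoxycarbonyl member's backwards. The tert-butoxycarbonyl member's reaction energy shifts by -0.1 kcal/mol between B3LYP/def2-SVP and B3LYP-D3(BJ)/def2-SVP; the 4-cyanophenyl member's shifts by +0.2 kcal/mol; the difference reads -2.0 kcal/mol at B3LYP/def2-SVP and -1.7 kcal/mol at B3LYP-D3(BJ)/def2-SVP and so changes by 0.3 kcal/mol. In this class, where 570 pairs of 412 reactions are counted, 0.1 kcal/mol is the median size of a difference's change, 0.1 kcal/mol that of a reaction energy's shift; in eight pairs out of ten the change is 0.2 kcal/mol or less; of 315 pairs with a lower member at B3LYP/def2-SVP, that member is still the lower at B3LYP-D3(BJ)/def2-SVP in 309, the other one in none, and the call is too close in 6; that count includes this pair. In the case of one more pair from this class, the difference at B3LYP/def2-SVP serves as the estimate at B3LYP-D3(BJ)/def2-SVP, to within 0.2 kcal/mol eight times out of ten; of the 315 ranked pairs the ranking survives in 309; single reaction energies are shifted no more than differences in this class: 0.1 kcal/mol against 0.1 kcal/mol in the median; the accuracy of either level is not what these counts test. The rule, applied to this pair, misses by 0.3 kcal/mol, outside the 0.2 kcal/mol allowed; and the 4-cyanophenyl member keeps the lower reaction energy from B3LYP/def2-SVP to B3LYP-D3(BJ)/def2-SVP.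

How often such an estimate holds was counted on some computed cases of the class; for further cases it may hold less often.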